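Start with what sits on the reacting atoms in `C1C[N+:1]([O-:6])=[CH:3]C1.COC(=O)[C:8]#[N:7]>>COC(=O)[C:8]1=[N:7][C@H:3]2CCC[N:1]2[O:6]1`. C3 is a ring carbon carrying one hydrogen and a ring methylene, and it is double-bonded to N1. N1 carries O6 and the other ring methylene. C8 carries the methyl ester group, joined through the carbonyl carbon, and is triple-bonded to N7, a terminal nitrogen. The step drawn here, read from left to right, is a 1,3-dipolar cycloaddition of a nitrone to a nitrile.

The left partner, `C1C[N+:1]([O-:6])=[CH:3]C1`, is a five-membered ring made of N1, C3 and three methylene groups. Its formal charges are plus on N1 and minus on O6, and O6 is terminal, bonded to N1 alone. The ring carbons carry hydrogens and nothing else. The right partner, `COC(=O)[C:8]#[N:7]`, is methyl cyanoformate, an open chain in which the cyano group is attached directly to the ester carbonyl. The nitrile carbon C8 has no hydrogen.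

Two bonds form, and each joins one partner to the other. C3-N7 links the ring carbon to the nitrile nitrogen, and O6-C8 links the nitrone oxygen to the nitrile carbon that bears the ester group. C3-N1 drops to a single bond, and N7-C8 drops to a double bond.

New in the product, `COC(=O)[C:8]1=[N:7][C@H:3]2CCC[N:1]2[O:6]1`, is a five-membered ring of C3, N7, C8, O6 and N1, fused to the original ring through the bond between C3 and N1. C3 now bears its hydrogen, N7, N1 and a ring methylene, and is drawn as a stereocentre. C8 bears O6 and the ester group. The formal charges are gone.

Barriers from the separated molecules, in electronic energy, in the gas phase, on geometries optimised at B3LYP-D3(BJ)/def2-SVP. This step's barrier reads 9.4 kcal/mol at B3LYP/def2-SVP and 4.0 kcal/mol at B3LYP-D3(BJ)/def2-SVP, a move by -5.4 kcal/mol. Eight of ten of the 49 steps of its class computed alike show a move between -7.1 kcal/mol and -5.6 kcal/mol, with a median of -6.4 kcal/mol: this step lies over the upper end of that span. Add the class's median to a barrier at B3LYP/def2-SVP: in eight of ten or more of these steps the sum lay within 0.8 kcal/mol of the barrier at B3LYP-D3(BJ)/def2-SVP; on a next step of the class allow for as much. On this step itself 9.4 kcal/mol with the median added gives 3.0 kcal/mol, 1.0 kcal/mol from the 4.0 kcal/mol at B3LYP-D3(BJ)/def2-SVP: outside that allowance; with nothing added the two barriers lie 5.4 kcal/mol apart; this step is itself among the 49 steps counted.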